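Which groups sit at the reacting atoms can be read directly from the drawn step, `CC[C@H]1C[CH2:8][CH2:5][O:1]1>>CCC(C[CH3:8])[O+:1]=[CH-:5]`. Steps of two public data sets, computed anew, with the same pattern of forming, breaking and order-changing bonds between the same elements make up its class. The reactant, `CC[C@H]1C[CH2:8][CH2:5][O:1]1`, is a saturated cyclic ether: a five-membered ring of O1, C5, C8 and two unlabelled carbons. C5 is a methylene carbon bonded to O1 and C8, and H5 is one of its two hydrogens. C8 is a second methylene carbon, bonded to C5 and to a further ring methylene that carries no label. That unlabelled methylene leads on to the ring carbon bonded to O1, which bears an ethyl group and a hydrogen and is the one stereocentre drawn. O1 has two carbon neighbours, C5 and this substituted carbon. The ethyl group thus stands on a neighbour of O1, and C5 and C8 carry hydrogens alone beside their ring bonds. One bond forms in the step and two break. H5 passes from C5 to C8: the C8-H5 bond forms and the C5-H5 bond breaks. The C8-C5 bond breaks in the same step, and the ring is open. C5-O1 rises to a double bond. The product, `[CH-:5]=[O+:1]C(CC)C[CH3:8]`, is an open chain. C8 is now a methyl end, carrying the former H5 and its two original hydrogens. C5 bears one hydrogen and a formal negative charge, and O1 bears a formal positive charge. The carbon on O1 now bears two ethyl groups, one of them built from the unlabelled methylene and C8, and it is no longer drawn as a stereocentre. On geometries from B3LYP-D3(BJ)/def2-SVP throughout: electronic energies in the gas phase, with barriers from the minimum at the reactant end of the path. From M06-2X/def2-TZVP to ωB97M-V/def2-TZVP this step's barrier goes from 84.1 kcal/mol to 83.8 kcal/mol: by -0.3 kcal/mol. In its class, 223 steps computed alike, the same change comes to -0.8 kcal/mol in the median and to between -2.2 kcal/mol and -0.2 kcal/mol in eight of ten: this step lies inside that span. Add the class's median to a barrier at M06-2X/def2-TZVP: in eight of ten or more of these steps the sum lay within 1.4 kcal/mol of the barrier at ωB97M-V/def2-TZVP; on a next step of the class allow for as much. On this step itself 84.1 kcal/mol with the median added gives 83.3 kcal/mol, 0.5 kcal/mol from the 83.8 kcal/mol at ωB97M-V/def2-TZVP: within that allowance; without the median added the miss is 0.3 kcal/mol; this step is one of the 223 steps counted.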